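`CO[c:2]1o[cH:3][cH:7][cH:1]1.COC(OC)[CH:5]=[O:8]`

Notes for later me. Same in both reactions: the partner `COC([CH:5]=[O:8])OC`, with its carbonyl carbon C5 and oxygen O8, and a five-membered ring holding one oxygen, which that partner adds across at C2 and C3. The methoxy case, drawn out with labels: `CO[c:2]1o[cH:3][cH:7][cH:1]1.COC(OC)[CH:5]=[O:8]>>COC(OC)[C@@H:5]1[C@H:3]2O[C@:2](OC)([CH:1]=[CH:7]2)[O:8]1`. Two bonds form, C3-C5 and C2-O8. In the drawing, C5-O8 drops to a single bond, C3-C7 and C1-C2 drop to single bonds, and C7-C1 rises to a double bond. A new six-membered ring closes through C2, C1, C7, C3, C5 and O8, and the old ring oxygen ends up as a bridge between C2 and C3.

The one change: the methoxy group on C2 is swapped for an ethyl group, `CC[c:2]1[cH:1][cH:7][cH:3]o1` in place of `CO[c:2]1[cH:1][cH:7][cH:3]o1`. That puts the varied group directly on a reacting atom, one that gains a bond. C3 carries only a hydrogen and stands across the ring oxygen from the group.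

What does the swap do to the barrier? Unless the sentence names something else, read every energy as electronic energy at ωB97M-V/def2-TZVP on geometries from B3LYP-D3(BJ)/def2-SVP in the gas phase and every barrier as measured from the separated molecules. In the calculation, from the methoxy member to the ethyl member the barrier in electronic energy above the separated molecules at ωB97M-V/def2-TZVP//B3LYP-D3(BJ)/def2-SVP in the gas phase goes up by 6.6 kcal/mol, from 10.7 kcal/mol to 17.3 kcal/mol.

Now the two transition states, one bond at a time. Bond orders are Wiberg bond orders in the IAO basis, at B3LYP-D3(BJ)/def2-SVP. The group stands on C2. The bond to ask about is C2-O8: how far has it come in each member? The share of its change in bond order that C2-O8 has made at the transition state of the methoxy member, 26%, is smaller than that at the transition state of the ethyl member, 37%.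

Then the other new bond, the one at C3, across the ring oxygen from the group. The share of its change in bond order that C3-C5 has made at the transition state of the methoxy member, 65%, and that at the transition state of the ethyl member, 64%, are about the same.

Which of the two bonds stands further along inside each member? For the methoxy case, at the transition state of the methoxy member, C3-C5 is further along than C2-O8. For the ethyl case, at the transition state of the ethyl member, C2-O8 is less advanced than C3-C5.

How evenly do the two bonds change? The synchronicity at the transition state of the methoxy member, 0.56, is smaller than that at the transition state of the ethyl member, 0.73. Taking the pair of new bonds as one figure, the mean share of their change in bond order that the two forming bonds have made at the transition state of the ethyl member, 51%, is larger than that at the transition state of the methoxy member, 45%. As for the place of the saddle point on the path, the transition state is central in both members.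

Where does the step end? The products are `COC(OC)[C@H]1O[C@@]2(OC)C=C[C@@H]1O2` for the methoxy case and `CC[C@@]12C=C[C@@H](O1)[C@H](C(OC)OC)O2` for the ethyl case. Between those ends and the starting molecules, the reaction energy in electronic energy between the separate, relaxed molecules of the two sides at ωB97M-V/def2-TZVP//B3LYP-D3(BJ)/def2-SVP in the gas phase for the methoxy member, -10.0 kcal/mol, is lower than that for the ethyl member, -4.6 kcal/mol.

For the geometry's own method, worth keeping beside the barriers above: the barrier in electronic energy above the separated molecules at B3LYP-D3(BJ)/def2-SVP in the gas phase for the methoxy member, 8.3 kcal/mol, is lower than that for the ethyl member, 16.0 kcal/mol.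

Does the barrier in this pair go along with how far C2-O8 has come at the transition state?

In this pair the lower barrier in electronic energy above the separated molecules at ωB97M-V/def2-TZVP//B3LYP-D3(BJ)/def2-SVP in the gas phase goes with the smaller share of its change in bond order that C2-O8 has made at the transition state.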